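One bond has to be made in `C[C:1](=[O:6])[C-:8](C)[N+:3]#[C:5]C1CCC1>>C[c:1]1[o:6][c:5](C2CCC2)[n:3][c:8]1C`: C5-O6 forms, and no bond breaks outright. The step drawn here, read from left to right, is a ring closure of a C-acyl nitrile ylide to an oxazole. Let us read the drawing atom by atom. C1 carries a methyl group and the carbonyl oxygen O6, and it is joined to C8. C8 bears the negative charge and the second methyl group, and it is bonded to the positively charged N3. N3 is triply bonded to C5, and C5 carries the cyclobutane ring. The product has a five-membered ring of C1, C8, N3, C5 and O6. In that ring C1-O6 drops to a single bond, C5-N3 drops to a double bond, and C8-C1 rises to a double bond.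

The calculation located the saddle point and the minima on both sides at B3LYP-D3(BJ)/def2-SVP, and every other level here is a single point on those geometries. How high is the barrier to closing C5-O6, and how far does that number differ from level to level? Unless the sentence names something else, read every energy as electronic energy at B3LYP-D3(BJ)/def2-SVP in the gas phase and every barrier as measured from the reactant at its lowest located minimum.

We begin with a barrier that comes to 1.9 kcal/mol in electronic energy above the reactant at its lowest located minimum at B3LYP-D3(BJ)/def2-SVP in the gas phase. For the step as a whole we write down a -41.7 kcal/mol reaction energy in electronic energy between the reactant and the product, each at its lowest located minimum at B3LYP-D3(BJ)/def2-SVP in the gas phase.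

Next on the board goes a barrier that comes to 2.5 kcal/mol in electronic energy above the reactant at its lowest located minimum at B3LYP/6-31G(d)//B3LYP-D3(BJ)/def2-SVP in the gas phase. Beside it we put a -43.3 kcal/mol reaction energy in electronic energy between the reactant and the product, each at its lowest located minimum at B3LYP/6-31G(d)//B3LYP-D3(BJ)/def2-SVP in the gas phase. Set against B3LYP-D3(BJ)/def2-SVP, B3LYP/6-31G(d)//B3LYP-D3(BJ)/def2-SVP moves the barrier, counted from the reactant at its lowest located minimum, by 0.6 kcal/mol: the two values count as about the same; both barriers are in electronic energy in the gas phase.

The next two levels share a name and differ in basis set. The first entry is a barrier that comes to 1.5 kcal/mol in electronic energy above the reactant at its lowest located minimum at ωB97X-D/def2-SVP//B3LYP-D3(BJ)/def2-SVP in the gas phase, and its partner is a -49.4 kcal/mol reaction energy in electronic energy between the reactant and the product, each at its lowest located minimum at ωB97X-D/def2-SVP//B3LYP-D3(BJ)/def2-SVP in the gas phase. Set against B3LYP-D3(BJ)/def2-SVP, ωB97X-D/def2-SVP//B3LYP-D3(BJ)/def2-SVP moves the barrier, counted from the reactant at its lowest located minimum, by 0.4 kcal/mol: the two values count as about the same; both barriers are in electronic energy in the gas phase. The second entry is a barrier that comes to 2.1 kcal/mol in electronic energy above the reactant at its lowest located minimum at ωB97X-D/6-311+G(d,p)//B3LYP-D3(BJ)/def2-SVP in the gas phase. With it comes a -46.7 kcal/mol reaction energy in electronic energy between the reactant and the product, each at its lowest located minimum at ωB97X-D/6-311+G(d,p)//B3LYP-D3(BJ)/def2-SVP in the gas phase. Set against B3LYP-D3(BJ)/def2-SVP, ωB97X-D/6-311+G(d,p)//B3LYP-D3(BJ)/def2-SVP moves the barrier, counted from the reactant at its lowest located minimum, by 0.2 kcal/mol: the two values count as about the same; both barriers are in electronic energy in the gas phase.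

Two levels remain, and they share a basis set. We write a barrier that comes to 2.9 kcal/mol in electronic energy above the reactant at its lowest located minimum at M06-2X/def2-TZVP//B3LYP-D3(BJ)/def2-SVP in the gas phase. Under it stands a -48.2 kcal/mol reaction energy in electronic energy between the reactant and the product, each at its lowest located minimum at M06-2X/def2-TZVP//B3LYP-D3(BJ)/def2-SVP in the gas phase. Set against B3LYP-D3(BJ)/def2-SVP, M06-2X/def2-TZVP//B3LYP-D3(BJ)/def2-SVP moves the barrier, counted from the reactant at its lowest located minimum, by 1.0 kcal/mol: the two values count as about the same; both barriers are in electronic energy in the gas phase. The board closes with a barrier that comes to 2.7 kcal/mol in electronic energy above the reactant at its lowest located minimum at PBE0-D3(BJ)/def2-TZVP//B3LYP-D3(BJ)/def2-SVP in the gas phase. Its companion is a -46.6 kcal/mol reaction energy in electronic energy between the reactant and the product, each at its lowest located minimum at PBE0-D3(BJ)/def2-TZVP//B3LYP-D3(BJ)/def2-SVP in the gas phase. Set against B3LYP-D3(BJ)/def2-SVP, PBE0-D3(BJ)/def2-TZVP//B3LYP-D3(BJ)/def2-SVP moves the barrier, counted from the reactant at its lowest located minimum, by 0.8 kcal/mol: the two values count as about the same; both barriers are in electronic energy in the gas phase.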